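`C[Si:8](C)(C)[C:3](c1ccco1)=[O:9]`

The bond to be made is Si8-O9 and the bond to be broken is Si8-C3, in the reaction `C[Si:8](C)(C)[C:3](c1ccco1)=[O:9]>>C[Si:8](C)(C)[O:9][C:3]c1ccco1`.

As drawn, from left to right, this step is a 1,2-shift of silicon from carbon to oxygen in an acylsilane.

What is the starting molecule? It is `C[Si:8](C)(C)[C:3](=[O:9])c1ccco1`. C3 is the carbonyl carbon: it has a double bond to O9, a single bond to Si8 and a single bond to a carbon of a furan ring. The furan is a five-membered ring with one oxygen atom among its members. The ring carbon bonded to the carbonyl group stands right next to that ring oxygen.

What sits on silicon? Si8 bears three methyl groups, and they stay on it through the step. Silicon has four bonds on both sides of the arrow: three to the methyl carbons, and a fourth that goes to C3 in the reactant and to O9 in the product.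

What is the product? It is `C[Si:8](C)(C)[O:9][C:3]c1ccco1`. O9 now stands between Si8 and C3, and the trimethylsilyl group is bonded to oxygen. C3-O9 drops to a single bond. C3 keeps the furan ring and O9 as its neighbours and, as drawn, has nothing else: it bears no hydrogen and no third group, which makes it a carbene carbon.

How does each reacting atom change? Si8 exchanges a carbon neighbour for an oxygen neighbour. O9 goes from one neighbour to two. C3 goes from three neighbours to two.

Where does the new bond close? In the reactant, Si8 and O9 are both bonded to C3 and have no bond to each other. Si8-O9 therefore forms between two atoms that share a neighbour.

What stays untouched? The furan ring and the three methyl groups have no bond among those that change, and no bond to hydrogen changes. One molecule goes in and one comes out, with the same atoms.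

At B3LYP-D3(BJ)/def2-SVP in the gas phase: electronic energies, counted from the minimum at the reactant end of the path; a bond's progress is the share made of its change in Wiberg bond order between the path's two ends. The step has a barrier of 33.8 kcal/mol and a reaction energy of +24.6 kcal/mol. At the saddle point Si8-O9 measures 1.90 Å (bond order 0.38) and Si8-C3 measures 2.00 Å (bond order 0.52).

At the saddle point the two forming and breaking bonds have come 46% of their way on the mean; its class, 50 steps computed alike, has a median of 56%, with eight of ten from 50% to 62%: this step lies under the lower end of that span. Up to a reaction energy of +32.5 kcal/mol, their median, these steps make up the less uphill half, with saddle points at a median of 51%; the other half at 58%: in this class the bonds have come less far at the saddle points of the less uphill steps; this step is of the less uphill half. Three classes, computed alike and ordered by their median reaction energies, each with that median and, behind it, the median of how far the bonds have come at its saddle points: 359 steps of the kind a 1,3-dipolar cycloaddition of an azimine to an alkyne: -50.3 kcal/mol, 30%; 136 steps of the kind a [4+2] cycloaddition of an alpha-oxoketene with a carbonyl compound to a 1,3-dioxin-4-one: -22.6 kcal/mol, 24%; this step's own class, 50 steps: +32.5 kcal/mol, 56%. On a next step of this step's class allow for 6 points to either side of the class's median: eight of ten or more of its steps lie within that; less far the less uphill that next step is.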